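Which bonds have to be made, and which broken, in `C1CC1[C:3]([CH:2]=[CH2:1])=[CH2:5].N#C[C:4]#[C:9]C#N>>N#C[C:4]1=[C:9](C#N)[CH2:5][C:3](C2CC2)=[CH:2][CH2:1]1`?

As drawn, from left to right, this step is a Diels-Alder reaction with an alkyne as the dienophile.

What does each molecule bring to the step? The diene `[CH2:1]=[CH:2][C:3](=[CH2:5])C1CC1` is a chain of four carbons, C1, C2, C3 and C5, with C1-C2 and C3-C5 drawn as double bonds and C2-C3 as the single bond between them. C1 and C5 are methylene ends. C2 carries one hydrogen, and C3 carries a cyclopropyl group, joined through one carbon of that three-membered ring. The two ends of the diene therefore differ: C1 stands next to the hydrogen-bearing C2, and C5 next to the substituted C3.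

The dienophile `N#C[C:4]#[C:9]C#N` has C4 and C9 joined by a triple bond. Each of these two carbons carries a cyano group and no hydrogen, so the two ends of this molecule are alike.

Which bonds change? Two bonds form: C1-C4 joins one methylene end to one alkyne carbon, and C5-C9 joins the other methylene end to the other alkyne carbon. Nothing breaks outright. C2-C3 rises to a double bond, C1-C2 drops to a single bond, and C3-C5 drops to a single bond. C4-C9, triple as drawn in the alkyne, is a double bond in the product. At the saddle point the reacting atoms form a ring of six atoms.

What is new in the product? `N#C[C:4]1=[C:9](C#N)[CH2:5][C:3](C2CC2)=[CH:2][CH2:1]1` holds a six-membered carbon ring with two ring double bonds, C2-C3 and C4-C9, and two ring methylene groups, C1 and C5.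

Electronic energies in the gas phase, barriers from the separated molecules; both levels on geometries from B3LYP-D3(BJ)/def2-SVP.

At B3LYP-D3(BJ)/def2-SVP this step's barrier is 8.8 kcal/mol, at B3LYP-D3(BJ)/def2-TZVP 10.4 kcal/mol: a move by +1.6 kcal/mol.

For that change the class's median is +2.5 kcal/mol over 78 steps computed alike; eight of ten lie between +1.6 kcal/mol and +3.1 kcal/mol; this step lies at the lower edge of that span.

A next step of this class computed alike: its barrier at B3LYP-D3(BJ)/def2-SVP plus the class's median, give or take 0.9 kcal/mol, is what to expect at B3LYP-D3(BJ)/def2-TZVP: it held in eight of ten or more of these steps.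

For this step the sum is 11.3 kcal/mol and the barrier at B3LYP-D3(BJ)/def2-TZVP 10.4 kcal/mol: 0.9 kcal/mol apart, within the allowance.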